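`Fc1cccc(C[C:8]#[CH:5])c1.C[B:6](Cl)[Cl:9]`

Let's start at the board with what sits on the reacting atoms. On the alkyne, C5 is the terminal carbon and carries its hydrogen, while C8 carries a methylene group that links it to a benzene ring with a fluorine meta to that chain. On the other partner, B6 carries a methyl group and two chlorines, and Cl9 is one of those chlorines. We write the step out: `Fc1cccc(C[C:8]#[CH:5])c1.C[B:6](Cl)[Cl:9]>>C[B:6](Cl)/[CH:5]=[C:8](/Cc1cccc(F)c1)[Cl:9]`. As drawn, from left to right, this step is a haloboration of an alkyne, boron and the halogen adding to one side over four centres.

Reading across, C5-B6 forms, C8-Cl9 forms and B6-Cl9 breaks. The link between C5 and C8 is drawn triple on the left and double on the right. The saddle point and the minima on both sides are optimised at B3LYP-D3(BJ)/def2-SVP in the gas phase, and every other level on our board is a single point on those structures. What barrier does each level give for this one saddle point? What reaction energy does each give? And how many kilocalories separate each barrier from the one at the level of the optimisation?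

One convention comes before any energy: unless the sentence names something else, read every energy as electronic energy at B3LYP-D3(BJ)/def2-SVP in the gas phase and every barrier as measured from the complex of the two partners. At the level of the optimisation, the calculation gives a barrier of 16.1 kcal/mol at B3LYP-D3(BJ)/def2-SVP in the gas phase, in electronic energy, above the complex of the two partners. Next on the board we write a barrier of 14.4 kcal/mol at B3LYP-D3(BJ)/6-31G(d)//B3LYP-D3(BJ)/def2-SVP in the gas phase, in electronic energy, above the complex of the two partners. Beside it goes a barrier of 12.4 kcal/mol at PBE0-D3(BJ)/def2-SVP//B3LYP-D3(BJ)/def2-SVP in the gas phase, in electronic energy, above the complex of the two partners. Then comes a barrier of 18.5 kcal/mol at M06-2X/6-31G(d)//B3LYP-D3(BJ)/def2-SVP in the gas phase, in electronic energy, above the complex of the two partners. The final line carries a barrier of 20.8 kcal/mol at M06-2X/6-311+G(d,p)//B3LYP-D3(BJ)/def2-SVP in the gas phase, in electronic energy, above the complex of the two partners.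

Now the reaction energies, with the levels in the same sequence. The level of the optimisation has a -14.8 kcal/mol reaction energy at B3LYP-D3(BJ)/def2-SVP in the gas phase, in electronic energy, between the minima at the two ends of the path. The next line has a -17.2 kcal/mol reaction energy at B3LYP-D3(BJ)/6-31G(d)//B3LYP-D3(BJ)/def2-SVP in the gas phase, in electronic energy, between the minima at the two ends of the path, and the one after it has a -18.6 kcal/mol reaction energy at PBE0-D3(BJ)/def2-SVP//B3LYP-D3(BJ)/def2-SVP in the gas phase, in electronic energy, between the minima at the two ends of the path. We then write a -14.7 kcal/mol reaction energy at M06-2X/6-31G(d)//B3LYP-D3(BJ)/def2-SVP in the gas phase, in electronic energy, between the minima at the two ends of the path, and we close this column with a -11.3 kcal/mol reaction energy at M06-2X/6-311+G(d,p)//B3LYP-D3(BJ)/def2-SVP in the gas phase, in electronic energy, between the minima at the two ends of the path.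

Now we take the barriers again, one level at a time, each beside the level of the optimisation. Going from B3LYP-D3(BJ)/def2-SVP to B3LYP-D3(BJ)/6-31G(d)//B3LYP-D3(BJ)/def2-SVP, in electronic energy in the gas phase, lowers the barrier, counted from the complex of the two partners, by 1.7 kcal/mol. Likewise, going from B3LYP-D3(BJ)/def2-SVP to PBE0-D3(BJ)/def2-SVP//B3LYP-D3(BJ)/def2-SVP, in electronic energy in the gas phase, lowers the barrier, counted from the complex of the two partners, by 3.7 kcal/mol. Going from B3LYP-D3(BJ)/def2-SVP to M06-2X/6-31G(d)//B3LYP-D3(BJ)/def2-SVP, in electronic energy in the gas phase, raises the barrier, counted from the complex of the two partners, by 2.4 kcal/mol. Finally, going from B3LYP-D3(BJ)/def2-SVP to M06-2X/6-311+G(d,p)//B3LYP-D3(BJ)/def2-SVP, in electronic energy in the gas phase, raises the barrier, counted from the complex of the two partners, by 4.7 kcal/mol.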